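A: On seeing `CC[C:5](=O)[O:7]/[CH:1]=[N:2]/C(F)F>>CC[C:5](=O)[N:2](C(F)F)[CH:1]=[O:7]`, the forecaster thought of an acyl group walking from O7 to N2. The step drawn here, read from left to right, is a Mumm rearrangement.

B: Read the drawing for me. What has to change?

A: N2-C5 forms and O7-C5 breaks. C1-N2 drops to a single bond and C1-O7 rises to a double bond. The ethyl group stays on C5 throughout, and the difluoromethyl group stays on N2.

B: What route did the forecaster picture for that?

A: The forecaster reasoned that the imine nitrogen N2 would attack the carbonyl carbon C5 while O7 let go. It expected N2, C1, O7 and C5 to pass through a four-membered cyclic arrangement. It judged this arrangement to be the main cost of the step.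

B: Do the substituents enter its estimate of the barrier?

A: The difluoromethyl group on N2 was thought to make that nitrogen a poorer nucleophile and to raise the barrier. The ethyl group on C5 should make that carbon a little less electrophilic, and it should push the barrier up slightly as well.

B: Which of those should weigh the most?

A: The forecaster concluded that the four-membered arrangement would outweigh both groups and would set the barrier.

B: And the geometry at the top of the climb?

A: The forecaster pictured both bonds partly made at the saddle, with C5 between the two heteroatoms. It expected the step to run downhill. It reasoned that O7-C5 should therefore be stretched less than N2-C5 is shortened. It judged that both distances would be moderate and that the transition state would be central, neither early nor late.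

B: Then to the calculation. How long is the forming bond at the saddle?

A: The optimised structure has N2-C5 at 1.94 Å at the transition state. The forecast of 1.95 Å for N2-C5 was 0.01 Å too long, which counts as a hit.

B: Where does that bond end up?

A: The computed path closes with N2-C5 at 1.43 Å at the product end of the path.

B: And the carbon-oxygen bond on C5?

A: The computed path opens with O7-C5 at 1.42 Å at the reactant end of the path. Then comes O7-C5 at 1.89 Å at the transition state. The forecast of 1.80 Å for O7-C5 was 0.09 Å too short, which counts as a hit.

B: How high is the climb to that structure?

A: For the energies, unless the sentence names something else, read every energy as free energy (low modes after Grimme, 1 atm) at ωB97M-V/def2-TZVP on geometries from B3LYP-D3(BJ)/def2-SVP in the gas phase and every barrier as measured from the minimum at the reactant end of the path. The calculation gives a barrier that comes to 20.6 kcal/mol above the minimum at the reactant end of the path, in free energy (low modes after Grimme, 1 atm) at ωB97M-V/def2-TZVP//B3LYP-D3(BJ)/def2-SVP in the gas phase. The blind forecast of 29.0 kcal/mol for the barrier in free energy (low modes after Grimme, 1 atm) above the minimum at the reactant end of the path at ωB97M-V/def2-TZVP//B3LYP-D3(BJ)/def2-SVP in the gas phase was 8.4 kcal/mol too high.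

B: And the step as a whole?

A: It comes out with a -12.5 kcal/mol reaction energy between the minima at the two ends of the path, in free energy (low modes after Grimme, 1 atm) at ωB97M-V/def2-TZVP//B3LYP-D3(BJ)/def2-SVP in the gas phase.

B: Now the electrons. How far have the bonds come at the saddle?

A: For this part, bond orders are Wiberg bond orders in the IAO basis and charges are IAO charges, at B3LYP-D3(BJ)/def2-SVP. The two bonds on C5 show a bond order of 0.39 for N2-C5 at the transition state and a bond order of 0.37 for O7-C5. The two bonds on C1 show a bond order of 1.43 for C1-O7 and a bond order of 1.48 for C1-N2.

B: Does charge move on the oxygen that C5 lets go?

A: The calculation has O7 with a charge of -0.31 e at the reactant end of the path and O7 with a charge of -0.43 e at the transition state. For the nitrogen it has N2 with a charge of -0.37 e at the reactant end of the path and N2 with a charge of -0.35 e at the transition state. For the carbon between them it has C5 with a charge of 0.54 e at the reactant end of the path and C5 with a charge of 0.51 e at the transition state.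

B: Put the two main bonds on a common scale for me.

A: N2-C5 has made 37% of its change in bond order, and O7-C5 has made 59% of its change in bond order. O7-C5 is further along than N2-C5 at the transition state. The computed structure has a synchronicity of 0.77 at the transition state.

B: And over both bonds?

A: On average the two forming and breaking bonds stand at 48% of their change in bond order at the transition state. The path runs in one stage. The blind forecast that the transition state would be central holds: this is a central transition state.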